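Across the step `[Pd+:5](<-[OH:1][B-:3](O)(O)[c:4]1ccc(cc1)F)(<-[P:6](C(C)C)(C(C)C)C(C)C)[c:2]1c(/N=c2\scc(CC(Nc3ccc(cc3)CC)=O)n2C)ccc(C)c1>>[Pd:5](<-[OH:1][B:3](O)O)([c:4]1ccc(cc1)F)(<-[P:6](C(C)C)(C(C)C)C(C)C)[c:2]1c(ccc(c1)C)/N=c1/n(C)c(cs1)CC(Nc1ccc(cc1)CC)=O`, the bond Pd5-C4 is completed, and C4-B3 is lost. The step is an aryl transfer from boron to palladium (a transmetalation). At the start C4 is bound to B3 and already reaches the fourth site on Pd5. The phosphine is triisopropylphosphine, bound through P6. OrbMol v2 (a neural network potential) supplied both geometries and energies. Pd5 also carries the aryl carbon C2 and the hydroxyl oxygen O1, and that oxygen joins it to B3, which holds two further hydroxyl groups and the fluorophenyl ring through C4. The ring of C2 bears a methyl group and, beside C2, an imino nitrogen attached to a five-membered ring of sulfur and nitrogen; that ring carries a methyl group on nitrogen and an amide side chain ending in an ethylphenyl group.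

The forecaster took palladium for a cationic, square-planar centre whose fourth site was already loosely filled by C4, and boron for an anionic, four-coordinate centre with its fluoroaryl group primed to leave. The internal charge pair seemed to favour transfer strongly, with the aryl moving toward the positive metal and neutralising both centres. The forecaster pictured a short shift through the four-membered ring of palladium, O1, B3 and C4, with C4 sliding from side-on contact to a true sigma bond while B3 flattened toward a trigonal boric acid held through O1. With little reorganisation needed, a modest barrier seemed likely, its main costs being the breaking of a fairly strong carbon-boron bond and the placing of C4 opposite the strong donor P6. A strong palladium-aryl bond, a neutral trigonal boron and the loss of charge separation in the gas phase were counted as a solid driving force, offset only by O1 becoming a weak donor opposite C2. The saddle point was placed somewhat early to central, with the forming bond already almost complete and the carbon-boron bond only moderately stretched.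

Values are gas-phase electronic energy, measured from the starting form. The computation shows a climb of 14.1 kcal/mol to the saddle point. The path began from a single initial conformer. The guess for the barrier, 9.0 kcal/mol, was 5.1 kcal/mol too low. The step ends 3.8 kcal/mol below its start, which leaves a barrier of 17.9 kcal/mol for the way back. The forecast of -15.0 kcal/mol for the end minus the start came out 11.2 kcal/mol too low. Pd5-C4 goes from 2.35 Å in the first minimum to 2.14 Å in the transition state and to 2.04 Å in the second minimum. The guess for the forming bond at the transition state, 2.17 Å, came out 0.03 Å too long. C4-B3 runs from 1.65 Å in the first minimum to 2.06 Å in the transition structure. The forecast of 1.88 Å for the breaking bond at the transition state proved 0.18 Å too short. At the transition state the sum of the three oxygen-boron-oxygen angles at B3 comes to 343°; it is 328° in the first minimum and 360° in the second minimum. The angle C4-Pd5-O1 goes from 67° in the first minimum to 82° in the transition state and to 86° in the second minimum. Around Pd5, C4 faces P6 and O1 faces C2 at the transition state. The angle P6-Pd5-C4 goes from 170° at the saddle to 176° in the second minimum. Pd5-C2 is 1.98 Å in the first minimum, 1.99 Å in the transition state and 1.97 Å in the second minimum. The potential imitates ωB97M-V with def2-TZVPD. In the end form the aryl carbons C2 and C4 both sit on Pd5, with P6 and O1 completing its four sites, and B3 holds three oxygens. Only this step of the coupling was computed, starting from the bound boronate.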